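`[BH3-:7][NH3+:1].FC(F)[C:4](C1CCCC1)=[O:9]`

The carbonyl carbon C4 of `O=C(C(F)F)C1CCCC1` carries a difluoromethyl group and a cyclopentyl ring, and that of `O=C(c1ccc(Br)cc1)C(F)F` carries a difluoromethyl group and a 4-bromophenyl ring. Each ketone meets `[BH3-][NH3+]`, drawn for the cyclopentyl case as `[BH3-:7][NH3+:1].FC(F)[C:4](C1CCCC1)=[O:9]>>[BH2:7][NH2:1].FC(F)[C@H:4](C1CCCC1)[OH:9]`. H7 passes from B7 to C4 and H1 passes from N1 to O9: H7-C4 and H1-O9 form, while B7-H7 and H1-N1 break. The one group that varies therefore sits directly on C4, an atom that gains a bond.

From the structures alone, the ring on C4 should decide the comparison. The forecaster reasoned that the carbonyl pi system of the aryl ketone was delocalized into its ring. It expected that conjugation to stabilize the reactant and to fade as C4 became tetrahedral, and that should raise the barrier of the 4-bromophenyl member. The forecaster thought the para bromine would offset this only in part. It reasoned that the cyclopentyl ketone had no such conjugation to lose. The forecaster expected the cyclopentyl member to have the lower barrier, and it also guessed the size of the gap.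

Barriers are counted from the separated molecules; unless something else is named they are given in electronic energy, in the gas phase, at ωB97M-V/def2-TZVP//B3LYP-D3(BJ)/def2-SVP. On the ranking of the two members, the blind forecast that the cyclopentyl member would have the lower barrier holds: the barrier in electronic energy above the separated molecules at ωB97M-V/def2-TZVP//B3LYP-D3(BJ)/def2-SVP in the gas phase for the cyclopentyl member, 1.2 kcal/mol, is lower than that for the 4-bromophenyl member, 3.1 kcal/mol. The blind forecast of 2.0 kcal/mol for the gap by which the cyclopentyl member would lie below the other, both barriers taken in electronic energy above the separated molecules at ωB97M-V/def2-TZVP//B3LYP-D3(BJ)/def2-SVP in the gas phase, came out 0.1 kcal/mol too large, which counts as a hit. In the comparison of the two rings on C4, the barrier in electronic energy above the separated molecules at ωB97M-V/def2-TZVP//B3LYP-D3(BJ)/def2-SVP in the gas phase of the 4-bromophenyl member lies 1.9 kcal/mol above that of the cyclopentyl member.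

What remains is to examine each transition state, bond by bond. By bond order is meant the Wiberg bond order in the IAO basis, by charge the IAO charge, at B3LYP-D3(BJ)/def2-SVP. The transition state is early in both members. The varied group stands on C4. The bond to ask about next is H7-C4, the new bond at that carbon. At the transition state of the cyclopentyl member, H1-N1 is less advanced than H7-C4, and at the transition state of the cyclopentyl member, B7-H7 and H7-C4 are about equally far along. At the transition state of the 4-bromophenyl member, H7-C4 is further along than H1-N1, and at the transition state of the 4-bromophenyl member, H1-O9 is less advanced than H7-C4.

The transfer of H1 is the next question, with H1-N1 on one side and H1-O9 on the other. At the transition state of the cyclopentyl member, H1-O9 and H1-N1 are about equally far along, and H1-O9 and H1-N1 are about equally far along at the transition state of the 4-bromophenyl member.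

At boron, the bond in question is B7-H7. B7-H7 is further along than H1-O9 at the transition state of the cyclopentyl member, and at the transition state of the cyclopentyl member, B7-H7 is further along than H1-N1. B7-H7 is further along than H1-O9 at the transition state of the 4-bromophenyl member, and at the transition state of the 4-bromophenyl member, B7-H7 is further along than H1-N1.

In the remaining measures of the saddle point, the two members are about the same in the mean share of their change in bond order that the four forming and breaking bonds have made, the charge on H1, the charge on N1, the charge on B7, the charge on H7, the charge on C4, the charge on O9 and the synchronicity, all at the transition state. At the end of the step, the reaction energy in electronic energy between the separate, relaxed molecules of the two sides at ωB97M-V/def2-TZVP//B3LYP-D3(BJ)/def2-SVP in the gas phase for the cyclopentyl member, -26.9 kcal/mol, is lower than that for the 4-bromophenyl member, -25.5 kcal/mol. For comparison, the barrier in electronic energy above the separated molecules at B3LYP-D3(BJ)/def2-SVP in the gas phase for the 4-bromophenyl member, -2.9 kcal/mol, is higher than that for the cyclopentyl member, -5.0 kcal/mol.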